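`C/[CH:5]=[CH:6]/[CH:7]=[CH:4]\[CH:1]=[CH:9]/[CH3:8]>>C[CH2:5]/[CH:6]=[CH:7]\[CH:4]=[CH:1]/[CH:9]=[CH2:8]`

`CO/[CH:5]=[CH:6]/[CH:7]=[CH:4]\[CH:1]=[CH:9]/[CH3:8]>>CO[CH2:5]/[CH:6]=[CH:7]\[CH:4]=[CH:1]/[CH:9]=[CH2:8]`

Each of the two reactions drawn here, read from left to right, is a [1,7]-sigmatropic hydrogen shift.

The single change between the two structures is the group on C5: a methyl group in the methyl member, and a methoxy group, joined through its oxygen, in the methoxy member. Each reactant is an open-chain conjugated triene on the seven-carbon run C5, C6, C7, C4, C1, C9, C8, ending in a methyl carbon, C8, that carries H8. In both reactions H8-C5 forms and H8-C8 breaks. C6-C5, C4-C7 and C9-C1 each drop to a single bond. C7-C6, C1-C4 and C8-C9 each rise to a double bond. The changed group sits directly on a reacting atom: C5, the carbon that receives H8. Each product is again an open-chain conjugated triene, now with a methylene end at C8 and a saturated C5 bearing the former H8 and the changed group.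

At 1.0 kcal/mol or less a gap counts as too close to call; either member's barrier starts from the reactant at its lowest located minimum; the barriers are given at B3LYP-D3(BJ)/def2-SVP, in the gas phase, all of them; the geometries come from B3LYP-D3(BJ)/def2-SVP for both kinds of energy, the harmonic frequencies from the same level; 298.15 K and 1 atm, ideal gas, are the conditions of the free energies. In electronic energy the calculation gives 24.5 kcal/mol for the methyl member and 27.9 kcal/mol for the methoxy member; between the two lies a gap of 3.4 kcal/mol, the methyl member being the lower. In free energy, the methyl member has a barrier of 24.2 kcal/mol and the methoxy member one of 26.8 kcal/mol, a gap of 2.6 kcal/mol with the methyl member as the lower. Between electronic energy and free energy the two barriers move by -0.3 kcal/mol (the methyl member) and -1.1 kcal/mol (the methoxy member): the gap (the methoxy member's barrier less the methyl member's) goes from +3.4 kcal/mol to +2.6 kcal/mol and so moves by 0.8 kcal/mol. Taking the counted pairs of the class together, 169 pairs of 71 reactions, 0.7 kcal/mol is the median size of a barrier's move and 0.3 kcal/mol that of a gap's; eight of ten gaps move by 0.7 kcal/mol or less; the order that is called in electronic energy, in 106 pairs, stands in free energy in 83, is turned round in none and is too close to call in 23; this pair is one of those counted. With a further pair of the class in view, carry the gap over from electronic energy to free energy unchanged and allow 0.7 kcal/mol, which covers eight cases of ten; a single barrier is another matter: its median move, 0.7 kcal/mol, is at least twice the gap's, 0.3 kcal/mol; the 0.7 kcal/mol comes from the spread of the gaps' moves and says nothing of the error of the harmonic treatment. Here the gap moves by 0.8 kcal/mol, which is beyond the allowance of 0.7 kcal/mol; the pair's order holds: the methyl member has the lower barrier in electronic energy and in free energy.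

How often such an estimate holds was counted on some computed cases of the class; for further cases it may hold less often.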